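`[C:3]([CH3:7])([N:2]1[CH2:8][CH2:4][CH:6]([CH2:1][CH2:9]1)/[CH:5]=C/c1nc2cc(-c3c(C(F)(F)F)cccc3)ccc2[nH]1)=O`

I start with the rings. A piperidine ring carries an acetyl group on N2. At C6 an alkene chain through C5 leads to a benzimidazole. The benzene ring of that fused system carries a phenyl ring, and this phenyl holds a trifluoromethyl group beside the joining bond.

`[C:3]([CH3:7])([N:2]1[CH2:8][CH2:4][CH:6]([CH2:1][CH2:9]1)/[CH:5]=C/c1nc2cc(-c3c(C(F)(F)F)cccc3)ccc2[nH]1)=O`

I read the moving part: C9-C1-C6-C4-C8-N2, the whole ring, closed by the bond N2-C9. The motion is a piperidine ring leaving its chair. In the chair, C5 on C6 is equatorial. Behind the energies and geometries stands OrbMol v2, a neural network potential.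

The forecaster began at N2, judged it almost flat with its lone pair shared into the carbonyl C3, and took this as the feature that mattered most. A flat nitrogen gave softer torsions than a tetrahedral ring atom, so the forecaster put the barrier a little below the cyclohexane value. The acetyl group was expected to stay coplanar with N2 throughout, with its contacts to C8 and C9 changing only modestly. The alkenyl group on C6 was thought to start in its best seat and to pick up only mild crowding on reaching an isoclinal position, being slim and flat. The benzimidazole and the trifluoromethyl aryl ring were treated as passengers with no contact with the piperidine. The forecaster pictured the saddle as a half-chair-like form with eclipsing along C1-C6 and C6-C4. The twist-boat was thought to keep part of that energy, with the eclipsing partly relieved.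

Now the calculation. From the chair the ring passes to a twist-boat. In the chair the total pucker of the ring is 0.56 Å, at the saddle point 0.61 Å, in the twist-boat 0.76 Å. Next I look at the amide end. The angle sum at N2 goes from about 360° in the chair to 360° in the transition state and to about 360° in the twist-boat. The tilt about C3-N2, counted from flat, measures about 0° in the transition state. I check the footing. The potential imitates ωB97M-V in def2-TZVPD. Then I turn to the energies. Barriers start from the first minimum, as gas-phase electronic energy. I read a barrier of 7.5 kcal/mol. The barrier rests on a single initial conformer. Counted from the start, the final form is 4.6 kcal/mol higher. That leaves 2.9 kcal/mol for the reverse step. This is the first leg of a ring inversion; the way on to the other chair was not computed.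

Now I hold the forecast against this. For the barrier the forecast stood at 9.6 kcal/mol, 2.1 kcal/mol too high. The guess of 4.6 kcal/mol for end minus start met the computed value.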